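Bonds to make and break in `O=c1o[cH:6][c:7](C(F)(F)F)[cH:1][cH:4]1.c1ccc([C:8]#[CH:2])nc1>>O=C1O[C@@H:6]2[C:7](C(F)(F)F)=[CH:1][C@H:4]1[CH:2]=[C:8]2c1ccccn1`: C4-C2 forms, C6-C8 forms, and nothing breaks outright.

As drawn, from left to right, this step is a Diels-Alder reaction of a 2-pyrone with an alkyne.

The pyrone `O=c1[cH:4][cH:1][c:7](C(F)(F)F)[cH:6]o1` is a six-membered ring: carbonyl carbon, ring oxygen, C6, C7, C1, C4, and back to the carbonyl carbon. Drawn with localised double bonds, it has one between C6 and C7 and one between C1 and C4. C6 carries a hydrogen and is bonded to the ring oxygen. C4 carries a hydrogen and is bonded to the carbonyl carbon. The trifluoromethyl group stands on C7, and C1 has a hydrogen. The alkyne `[CH:2]#[C:8]c1ccccn1` is terminal: C2 carries a hydrogen, and C8 carries a pyridine ring, joined through the carbon next to the ring nitrogen. The new bonds pair C2 with C4, beside the carbonyl carbon, and C8 with C6, beside the ring oxygen. Within the pyrone, C7-C6 drops to a single bond, C4-C1 drops to a single bond, and C1-C7 rises to a double bond. C2-C8 goes from triple to double. In the product `O=C1O[C@H:6]2[C:8](c3ccccn3)=[CH:2][C@@H:4]1[CH:1]=[C:7]2C(F)(F)F`, C6 and C4 are the bridgeheads of a bicycle with three two-atom bridges: the ring oxygen with the carbonyl carbon, C7 with C1, and C8 with C2.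

Barriers are told in electronic energy, at B3LYP-D3(BJ)/def2-SVP; a barrier is counted from the separated molecules; the geometries are those optimised in the gas phase, and a solvent model enters by single-point energies on them. For this step the calculation gives a barrier of 14.1 kcal/mol in the gas phase and of 16.8 kcal/mol in a conductor-like polarizable continuum model of acetonitrile, and the shift is +2.7 kcal/mol. Across the 389 steps counted in this class, the barrier shifts by a median of +1.3 kcal/mol, in eight of ten steps by +0.4 kcal/mol to +2.2 kcal/mol; this step belongs to those counted and lies above that span. For a further step that belongs to this class, the barrier in the conductor-like model of acetonitrile is estimated as the one in the gas phase plus 1.3 kcal/mol, in most cases within 0.9 kcal/mol, the span's greatest distance from the median; what the margin covers is the shift's spread among the counted steps, not a model's error; more than half of the median shift is margin here (0.9 kcal/mol of 1.3 kcal/mol): the direction carries to a further step, the size much less so. Taking this step as the case, 14.1 kcal/mol plus 1.3 kcal/mol is 15.4 kcal/mol; in the conductor-like model of acetonitrile the calculation finds 16.8 kcal/mol, a distance of 1.4 kcal/mol, outside the margin; without the 1.3 kcal/mol of the rule the gap is 2.7 kcal/mol.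

How often such an estimate holds was counted on some computed cases of the class; for further cases it may hold less often.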